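`COC(=O)c1cccc([C:2]#[N+:1][S-:7])c1.Cl[C:8]#[CH:5]`

Let us start with what is on the board. The left partner has an aryl ring on C2, and that ring carries an ester group meta to C2. C2 is triple-bonded to N1, which bears the formal plus charge, and N1 is joined to S7, which bears the formal minus charge. The right partner is a small alkyne: chlorine sits on C8, and hydrogen sits on C5. We write out the whole change as `COC(=O)c1cccc([C:2]#[N+:1][S-:7])c1.Cl[C:8]#[CH:5]>>COC(=O)c1cccc(-[c:2]2[n:1][s:7][cH:5][c:8]2Cl)c1`. The step drawn here, read from left to right, is a 1,3-dipolar cycloaddition of a nitrile sulfide to an alkyne. C2 must bond to C8 and S7 must bond to C5, so two bonds form and a five-membered ring closes.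

What would we say from the drawing alone? The forecaster reasoned that the soft and polarizable sulfur end should make this dipole reactive. It argued that the chlorine on C8 should polarize the alkyne and lower its empty orbital. The ester group was thought to be too remote to do much. For the overall energy, the forecaster reasoned that the high-energy dipole would be consumed and a stable ring created. It expected the carbon-sulfur bond to temper the release, but it still expected a strongly downhill step.

Now we need an energy on the board, and barriers are counted from the separated molecules; unless something else is named they are given in electronic energy, in the gas phase, at ωB97M-V/def2-TZVP//B3LYP-D3(BJ)/def2-SVP. The calculation finds a barrier of 12.0 kcal/mol in electronic energy above the separated molecules at ωB97M-V/def2-TZVP//B3LYP-D3(BJ)/def2-SVP in the gas phase. As for the height of the climb, the blind forecast of 10.0 kcal/mol for the barrier in electronic energy above the separated molecules at ωB97M-V/def2-TZVP//B3LYP-D3(BJ)/def2-SVP in the gas phase was 2.0 kcal/mol too low, which counts as a hit.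

The two partners also meet in a complex at the head of the path, and from there we count a barrier of 18.0 kcal/mol in electronic energy above the complex of the two partners at ωB97M-V/def2-TZVP//B3LYP-D3(BJ)/def2-SVP in the gas phase. Counted from the complex of the two partners the barrier in electronic energy at B3LYP-D3(BJ)/def2-SVP in the gas phase is 8.1 kcal/mol higher than counted from the separated molecules. One caution: in a basis of this size each partner borrows the other's basis functions once the two are close, which lowers the complex and the transition state by a few kcal/mol against the separated molecules (basis-set superposition).

Next we keep the geometries and change the method. The barrier in electronic energy above the separated molecules in the gas phase, always with the saddle point and the minima on both sides as optimised at B3LYP-D3(BJ)/def2-SVP, comes to 8.2 kcal/mol at B3LYP-D3(BJ)/def2-SVP, 12.8 kcal/mol at M06-2X/6-31G(d), 12.2 kcal/mol at ωB97X-D/def2-SVP, 14.8 kcal/mol at ωB97X-D/def2-TZVP and 12.0 kcal/mol at ωB97M-V/def2-TZVP. Going from B3LYP-D3(BJ)/def2-SVP to M06-2X/6-31G(d)//B3LYP-D3(BJ)/def2-SVP, in electronic energy in the gas phase, raises the barrier, counted from the separated molecules, by 4.6 kcal/mol. Going from B3LYP-D3(BJ)/def2-SVP to ωB97X-D/def2-SVP//B3LYP-D3(BJ)/def2-SVP, in electronic energy in the gas phase, raises the barrier, counted from the separated molecules, by 4.1 kcal/mol. Going from B3LYP-D3(BJ)/def2-SVP to ωB97X-D/def2-TZVP//B3LYP-D3(BJ)/def2-SVP, in electronic energy in the gas phase, raises the barrier, counted from the separated molecules, by 6.6 kcal/mol.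

Last on this side of the board come the continuum media. Going from the gas phase to a conductor-like polarizable continuum model of toluene at B3LYP-D3(BJ)/def2-SVP, in electronic energy, raises the barrier, counted from the separated molecules, by 1.2 kcal/mol, and going from the gas phase to the SMD (solvation model based on density) continuum model of toluene at B3LYP-D3(BJ)/def2-SVP, in electronic energy, raises the barrier, counted from the separated molecules, by 1.6 kcal/mol. Going from the gas phase to a conductor-like polarizable continuum model of acetonitrile at B3LYP-D3(BJ)/def2-SVP, in electronic energy, raises the barrier, counted from the separated molecules, by 2.3 kcal/mol, and going from the gas phase to the SMD (solvation model based on density) continuum model of acetonitrile at B3LYP-D3(BJ)/def2-SVP, in electronic energy, raises the barrier, counted from the separated molecules, by 2.2 kcal/mol.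

Where does the step lead? We have a reaction energy in electronic energy between the minima at the two ends of the path at B3LYP-D3(BJ)/def2-SVP in the gas phase that comes to -76.3 kcal/mol. The path also shows a reaction energy in electronic energy between the minima at the two ends of the path at ωB97M-V/def2-TZVP//B3LYP-D3(BJ)/def2-SVP in the gas phase that comes to -85.3 kcal/mol. The calculation adds a reaction energy in electronic energy between the separate, relaxed molecules of the two sides at ωB97M-V/def2-TZVP//B3LYP-D3(BJ)/def2-SVP in the gas phase that comes to -91.3 kcal/mol. The blind forecast of -65.0 kcal/mol for the reaction energy in electronic energy between the separate, relaxed molecules of the two sides at ωB97M-V/def2-TZVP//B3LYP-D3(BJ)/def2-SVP in the gas phase was 26.3 kcal/mol too high.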